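`C[C:4]1(C)[C:8](=O)[CH:3]=[C:1]1Cl`

Which quantity changes from member to member along with the barrier when the group on C1 of a small ring ketone is exchanged? The chloro member serves as the drawn example: `C[C:4]1(C)[C:8](=O)[CH:3]=[C:1]1Cl>>C[C:4](C)=[C:1](Cl)[CH:3]=[C:8]=O`. Its reactant, like that of each of the eight members of the series, is a ring of four carbon atoms that carries a ketone group, one ring double bond and a carbon with two methyl groups. By the labels, C1 bears the varied group and is doubly bonded to C3, C3 carries one hydrogen and is joined to the carbonyl carbon C8, and C4 holds the two methyl groups and links C8 back to C1. The one bond that breaks as drawn is C8-C4, and no bond forms between atoms that were unconnected, so the ring opens. In the same step C8-C3 rises to a double bond, C1-C4 rises to a double bond, and C3-C1 drops to a single bond. The four former ring carbons then form an open chain in the order C4, C1, C3, C8; C8 keeps the oxygen and C4 keeps the two methyl groups.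

The members differ only in the group on C1. That atom is bonded directly to C4, one end of the breaking bond, and has no bond to C8, the other end. The varied group stands on an atom of the ring double bond, and in the product it stays on C1, now an inner carbon of the chain. Read by the atom that joins the group to C1, the members fall into five sets. Chlorine is that atom in the chloro member. A carbonyl carbon joins the group to C1 in the formyl member, `C[C:4]1(C)[C:8](=O)[CH:3]=[C:1]1C=O`, the acetyl member, `CC(=O)[C:1]1=[CH:3][C:8](=O)[C:4]1(C)C`, and the ethoxycarbonyl member, `CCOC(=O)[C:1]1=[CH:3][C:8](=O)[C:4]1(C)C`. A carbon of a six-membered ring does so in the phenyl member, `C[C:4]1(C)[C:8](=O)[CH:3]=[C:1]1c1ccccc1`, and the 4-pyridyl member, `C[C:4]1(C)[C:8](=O)[CH:3]=[C:1]1c1ccncc1`; these two differ by one ring nitrogen, placed opposite the point of attachment. The methyl member, `C[C:1]1=[CH:3][C:8](=O)[C:4]1(C)C`, has a carbon with three hydrogens there, and the trimethylsilyl member, `C[C:4]1(C)[C:8](=O)[CH:3]=[C:1]1[Si](C)(C)C`, has silicon. Three questions stay open: how high the barrier is for each group, how long C8-C4 is at the saddle point, and which charge or energy goes along with the barrier.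

For the energies that come next, barriers are counted from the minimum at the reactant end of the path; unless something else is named they are given in electronic energy, in the gas phase, at ωB97M-V/def2-TZVP//B3LYP-D3(BJ)/def2-SVP. In a first pair of neighbours, the barrier in electronic energy above the minimum at the reactant end of the path at ωB97M-V/def2-TZVP//B3LYP-D3(BJ)/def2-SVP in the gas phase for the chloro member, 29.6 kcal/mol, is lower than that for the formyl member, 31.5 kcal/mol. A second pair sets a carbonyl group against a six-membered ring, and here the barrier in electronic energy above the minimum at the reactant end of the path at ωB97M-V/def2-TZVP//B3LYP-D3(BJ)/def2-SVP in the gas phase for the acetyl member, 31.8 kcal/mol, and that for the phenyl member, 31.2 kcal/mol, are about the same. Silicon and the ester group make the third pair, where the barrier in electronic energy above the minimum at the reactant end of the path at ωB97M-V/def2-TZVP//B3LYP-D3(BJ)/def2-SVP in the gas phase for the trimethylsilyl member, 33.2 kcal/mol, is higher than that for the ethoxycarbonyl member, 31.4 kcal/mol. Within the remaining pair, the barrier in electronic energy above the minimum at the reactant end of the path at ωB97M-V/def2-TZVP//B3LYP-D3(BJ)/def2-SVP in the gas phase for the methyl member, 32.6 kcal/mol, is higher than that for the 4-pyridyl member, 31.0 kcal/mol. All eight barriers lie within a range of 3.6 kcal/mol between the lowest and the highest value of the barrier in electronic energy above the minimum at the reactant end of the path at ωB97M-V/def2-TZVP//B3LYP-D3(BJ)/def2-SVP in the gas phase in the series.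

What does the saddle point itself look like? For the atoms and bonds of the path, bond orders are Wiberg bond orders in the IAO basis and charges are IAO charges, at B3LYP-D3(BJ)/def2-SVP. Along the reaction path, the transition state is central in all eight members. How long is the breaking bond there? The carbonyl-joined set has C8-C4 at 2.09 Å at the transition state of the formyl member, C8-C4 at 2.09 Å at the transition state of the acetyl member and C8-C4 at 2.09 Å at the transition state of the ethoxycarbonyl member. The optimised structures with a six-membered ring on C1 have C8-C4 at 2.11 Å at the transition state of the phenyl member and C8-C4 at 2.10 Å at the transition state of the 4-pyridyl member. The remaining three have C8-C4 at 2.11 Å at the transition state of the chloro member, C8-C4 at 2.11 Å at the transition state of the trimethylsilyl member and C8-C4 at 2.12 Å at the transition state of the methyl member.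

Charge is the next quantity, beginning with the atom that bears the group, in the reactant. The carbonyl-joined set shows C1 with a charge of 0.00 e at the reactant end of the path for the formyl member, C1 with a charge of 0.00 e at the reactant end of the path for the acetyl member and C1 with a charge of 0.00 e at the reactant end of the path for the ethoxycarbonyl member. Chlorine and the six-membered rings give C1 with a charge of 0.02 e at the reactant end of the path for the chloro member, C1 with a charge of 0.06 e at the reactant end of the path for the phenyl member and C1 with a charge of 0.05 e at the reactant end of the path for the 4-pyridyl member. The remaining two show C1 with a charge of 0.08 e at the reactant end of the path for the methyl member and C1 with a charge of -0.22 e at the reactant end of the path for the trimethylsilyl member. Across the series the barrier in electronic energy above the minimum at the reactant end of the path at ωB97M-V/def2-TZVP//B3LYP-D3(BJ)/def2-SVP in the gas phase shows no usable straight-line relation with the charge on C1 at the reactant end of the path. The neighbouring atom C4 comes next, now at the saddle point of each member: in rising order of the charge on C4 at the transition state: the methyl member, -0.05 e, and the chloro member, -0.04 e, and the phenyl member, -0.04 e, and the 4-pyridyl member, -0.03 e, and the trimethylsilyl member, -0.03 e, about the same; the acetyl member, 0.00 e, and the ethoxycarbonyl member, 0.00 e, and the formyl member, 0.00 e, about the same. Does the charge on C4 at the transition state go along with the barrier?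

Among the eight members, in five of the eight pairs that differ in both, the lower barrier in electronic energy above the minimum at the reactant end of the path at ωB97M-V/def2-TZVP//B3LYP-D3(BJ)/def2-SVP in the gas phase goes with the more positive charge on C4 at the transition state, in the other three with the more negative: the two do not go one way together; in eight further pairs the barrier differs though that charge does not.

Now the reaction energies. Two members of the carbonyl-joined set have a reaction energy of -1.0 kcal/mol in electronic energy between the minima at the two ends of the path at ωB97M-V/def2-TZVP//B3LYP-D3(BJ)/def2-SVP in the gas phase for the formyl member and a reaction energy of -0.5 kcal/mol in electronic energy between the minima at the two ends of the path at ωB97M-V/def2-TZVP//B3LYP-D3(BJ)/def2-SVP in the gas phase for the ethoxycarbonyl member. Its third entry comes with a reaction energy of 0.3 kcal/mol in electronic energy between the minima at the two ends of the path at ωB97M-V/def2-TZVP//B3LYP-D3(BJ)/def2-SVP in the gas phase for the acetyl member. Chlorine on C1 gives a reaction energy of 0.9 kcal/mol in electronic energy between the minima at the two ends of the path at ωB97M-V/def2-TZVP//B3LYP-D3(BJ)/def2-SVP in the gas phase for the chloro member. The six-membered rings give a reaction energy of 2.0 kcal/mol in electronic energy between the minima at the two ends of the path at ωB97M-V/def2-TZVP//B3LYP-D3(BJ)/def2-SVP in the gas phase for the 4-pyridyl member and a reaction energy of 3.8 kcal/mol in electronic energy between the minima at the two ends of the path at ωB97M-V/def2-TZVP//B3LYP-D3(BJ)/def2-SVP in the gas phase for the phenyl member. The remaining two sets give a reaction energy of 3.1 kcal/mol in electronic energy between the minima at the two ends of the path at ωB97M-V/def2-TZVP//B3LYP-D3(BJ)/def2-SVP in the gas phase for the trimethylsilyl member and a reaction energy of 4.0 kcal/mol in electronic energy between the minima at the two ends of the path at ωB97M-V/def2-TZVP//B3LYP-D3(BJ)/def2-SVP in the gas phase for the methyl member. Does the reaction energy go along with the barrier here?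

Among the eight members, in eleven of the thirteen pairs that differ in both, the lower barrier in electronic energy above the minimum at the reactant end of the path at ωB97M-V/def2-TZVP//B3LYP-D3(BJ)/def2-SVP in the gas phase goes with the lower reaction energy between the minima at the two ends of the path, in the other two with the higher; in three further pairs the barrier differs though the reaction energy does not.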